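What sits on the reacting atoms? The reaction as drawn is `COC(=O)C[C:3]#[N+:6][S-:2].c1ccc([C:4]#[CH:7])nc1>>COC(=O)C[c:3]1[n:6][s:2][c:4](-c2ccccn2)[cH:7]1`. On the left, C3 carries a methylene group that leads to the methyl ester, and C3 is joined to N6, which ends in S2. In the other partner, C7 bears a hydrogen and C4 bears the pyridine ring. Two bonds form, C3-C7 and S2-C4. On the right, the product holds a five-membered ring. As drawn, from left to right, this step is a 1,3-dipolar cycloaddition of a nitrile sulfide to an alkyne.

What can be argued before any energy is known? The forecaster reasoned that this dipole was high in energy and weakly bound. It thought the pyridine ring would lower the alkyne's acceptor orbital and help the dipole's donor interaction. The ester was expected to have little effect behind its saturated carbon. The forecaster concluded that the addition should be easy. The forecaster argued that two pi bonds would be traded for two new sigma bonds. One of those bonds would sit in an unstable dipole with a weak nitrogen-sulfur fragment. The new ring should add aromatic stabilization. A strongly negative reaction energy would then be expected.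

Which numbers can test all this? Energies are given in electronic energy at ωB97M-V/def2-TZVP//B3LYP-D3(BJ)/def2-SVP in the gas phase, unless something else is named, and a barrier is counted from the separated molecules.

How high is the saddle point? The calculation finds a barrier in electronic energy above the separated molecules at ωB97M-V/def2-TZVP//B3LYP-D3(BJ)/def2-SVP in the gas phase that comes to 9.2 kcal/mol. For this height, the blind forecast of 15.0 kcal/mol for the barrier in electronic energy above the separated molecules at ωB97M-V/def2-TZVP//B3LYP-D3(BJ)/def2-SVP in the gas phase lies 5.8 kcal/mol over the calculated value.

Is the bare electronic figure the one to quote? Vibrations come in with the next kind of energy, which brings a barrier in electronic energy with zero-point energy above the separated molecules at ωB97M-V/def2-TZVP//B3LYP-D3(BJ)/def2-SVP in the gas phase that comes to 9.8 kcal/mol. After it stands a barrier in enthalpy above the separated molecules at ωB97M-V/def2-TZVP//B3LYP-D3(BJ)/def2-SVP in the gas phase that comes to 9.5 kcal/mol.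

What remains once free energy enters? The harmonic treatment yields a barrier in free energy (harmonic, 1 atm) above the separated molecules at ωB97M-V/def2-TZVP//B3LYP-D3(BJ)/def2-SVP in the gas phase that comes to 22.8 kcal/mol. How much hangs on the low modes? Their treatment yields a barrier in free energy (low modes after Grimme, 1 atm) above the separated molecules at ωB97M-V/def2-TZVP//B3LYP-D3(BJ)/def2-SVP in the gas phase that comes to 23.8 kcal/mol.

One more choice has to be named. A standard state says at which pressure or concentration each species is counted, a fixed pressure for a gas and a fixed concentration for a dissolved species. With the low modes treated as before, the figure becomes a barrier in free energy (low modes after Grimme, 1 M) above the separated molecules at ωB97M-V/def2-TZVP//B3LYP-D3(BJ)/def2-SVP in the gas phase that comes to 21.9 kcal/mol. The harmonic counterpart is a barrier in free energy (harmonic, 1 M) above the separated molecules at ωB97M-V/def2-TZVP//B3LYP-D3(BJ)/def2-SVP in the gas phase that comes to 20.9 kcal/mol.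

Where does the step lead? The path ends on a -76.5 kcal/mol reaction energy in electronic energy between the minima at the two ends of the path at B3LYP-D3(BJ)/def2-SVP in the gas phase. The refined figure is a -83.5 kcal/mol reaction energy in electronic energy between the minima at the two ends of the path at ωB97M-V/def2-TZVP//B3LYP-D3(BJ)/def2-SVP in the gas phase. The calculation also holds a -92.9 kcal/mol reaction energy in electronic energy between the separate, relaxed molecules of the two sides at ωB97M-V/def2-TZVP//B3LYP-D3(BJ)/def2-SVP in the gas phase. The blind forecast of -75.0 kcal/mol for the reaction energy in electronic energy between the separate, relaxed molecules of the two sides at ωB97M-V/def2-TZVP//B3LYP-D3(BJ)/def2-SVP in the gas phase lies 17.9 kcal/mol over the calculated value.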